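Student: How far along its path does the saddle point lie when this bicyclic ketone gives up carbon monoxide, and where does that stand among steps of its kind?

Tutor: Let us begin at the reactant end of the path, before any bond has started to change. The step as drawn is `C[C:1]1=[C:2](c2cccc(F)c2)[C@@H:5]2CC[C@H:3]1[C:6]2=[O:7]>>C[C:1]1=[CH:3]CC[CH:5]=[C:2]1c1cccc(F)c1.[C-:6]#[O+:7]`. As drawn, from left to right, this step is a cheletropic loss of carbon monoxide from a cyclic ketone to a diene.

Take the reactant atom by atom. It is a bicyclic ketone with two bridgehead carbons, C3 and C5, each carrying one hydrogen. Three bridges link them. One bridge is the carbonyl carbon C6 alone, with its double bond to O7. Another is the pair C1 and C2, joined by a carbon-carbon double bond. The third is a pair of unlabelled methylene groups.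

Now look at what sits on and next to the reacting atoms. C1 bears a methyl group. C2 bears a phenyl ring with a fluorine at its meta position. C3 is bonded to the methyl-bearing C1, and C5 to the aryl-bearing C2, so the two bridgeheads differ in their neighbours as drawn. Each bridgehead also carries one of the methylene groups. C6 bears the oxygen and is otherwise bonded to C3 and C5.

Next, the bonds. Two bonds break, C5-C6 and C3-C6, and both of them are bonds to the carbonyl carbon. The step joins no pair of atoms that were unconnected in the ketone. With those two bonds broken, C6 and O7 form a molecule of their own, carbon monoxide, drawn with a triple bond, a negative formal charge on C6 and a positive one on O7. C6-O7, a double bond in the ketone, is that triple bond in the product.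

In the remaining carbon skeleton, C5-C2 rises to a double bond and C1-C3 rises to a double bond, while C2-C1 drops to a single bond. The skeleton is a six-membered ring of C1, C2, C5, the two methylene carbons and C3. The diene runs along C3, C1, C2 and C5, with the methyl group and the aryl group on its two inner carbons and one hydrogen on each of its ends. C3 and C5 are stereocentres in the ketone, and in the diene each is a carbon of a double bond.

The question for the path is where along these changes its saddle point stands.

At B3LYP-D3(BJ)/def2-SVP in the gas phase: electronic energies, counted from the minimum at the reactant end of the path; a bond's progress is the share made of its change in Wiberg bond order between the path's two ends. The step has a barrier of 36.1 kcal/mol and a reaction energy of +9.7 kcal/mol. The saddle point has C5-C6 at 2.04 Å (bond order 0.43) and C3-C6 at 2.16 Å (bond order 0.36). The 333 steps of its class, computed alike, have a median of 58% for how far the two breaking bonds have come at the saddle point, and eight of ten lie between 56% and 60%; here it is 57% on the mean: this step lies at the lower edge of that span, within a point of its end. Of these steps the half with a reaction energy of +28.4 kcal/mol or under has its saddle points at a median of 57%, the other half at 58%: within a point of each other: in this class the two halves do not part; this step is of the less uphill half. Three classes, computed alike and ordered by their median reaction energies, each with that median and, behind it, the median of how far the bonds have come at its saddle points: 120 steps of the kind an epoxidation of an alkene by a peracid (the Prilezhaev reaction): -52.6 kcal/mol, 28%; 120 steps of the kind a propargyl Claisen-type [3,3]-sigmatropic rearrangement to an allene: -24.9 kcal/mol, 38%; this step's own class, 333 steps: +28.4 kcal/mol, 58%. Within 2 points of the median of this step's class: there lie eight of ten or more of its steps, and so much a next step of the class has to allow for.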